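What is the barrier of the step `C[C:2]1=[CH:9][C:7](=O)[C@@:1]1(C)CC#N>>C/[C:2]([CH:9]=[C:7]=O)=[C:1](\C)CC#N`, and what does the number depend on?

The reactant is a four-membered ring ketone. In that ring, C1 carries a methyl group and a cyanomethyl group, C2 carries a methyl group, C9 carries one hydrogen, and C7 is the carbonyl carbon. Across the arrow, C7-C1 breaks, C9-C2 drops to a single bond, and both C2-C1 and C7-C9 rise to double bonds. As drawn, from left to right, this step is an electrocyclic ring opening of a cyclobutenone to a vinylketene.

The forecaster reasoned that the cost would come from partly cleaving a sigma bond before the new pi system was established. The group that swings inward past the ketene should not inflate the barrier much. The geminal pair on C1 should ease the opening slightly. The forecaster expected substitution to lower the barrier modestly. The tetrasubstituted double bond should stabilise the open form. The forecaster argued that the ketene would be a less stable carbonyl than the conjugated ring ketone. Opening the ring should roughly offset that penalty, so the forecaster expected a reaction slightly uphill.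

Now the numbers. What follows is electronic energy at ωB97M-V/def2-TZVP on geometries from B3LYP-D3(BJ)/def2-SVP in the gas phase wherever nothing else is named, with each barrier counted from the reactant at its lowest located minimum. The calculation places the saddle point at a barrier of 32.5 kcal/mol in electronic energy above the reactant at its lowest located minimum at ωB97M-V/def2-TZVP//B3LYP-D3(BJ)/def2-SVP in the gas phase. The blind forecast of 26.0 kcal/mol for the barrier in electronic energy above the reactant at its lowest located minimum at ωB97M-V/def2-TZVP//B3LYP-D3(BJ)/def2-SVP in the gas phase lies 6.5 kcal/mol under the calculated value.

From where is the barrier counted? The count can also start on the path itself, which yields a barrier of 32.5 kcal/mol in electronic energy above the minimum at the reactant end of the path at ωB97M-V/def2-TZVP//B3LYP-D3(BJ)/def2-SVP in the gas phase.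

The level of theory comes next, and on the geometries optimised at B3LYP-D3(BJ)/def2-SVP, the saddle point's and those of the minima on both sides, the barrier in electronic energy above the reactant at its lowest located minimum in the gas phase comes to 29.1 kcal/mol at B3LYP-D3(BJ)/def2-SVP, 29.4 kcal/mol at B3LYP-D3(BJ)/6-31G(d), 32.0 kcal/mol at PBE0-D3(BJ)/def2-SVP and 32.5 kcal/mol at ωB97M-V/def2-TZVP. One shift at a time, set against B3LYP-D3(BJ)/def2-SVP, B3LYP-D3(BJ)/6-31G(d)//B3LYP-D3(BJ)/def2-SVP moves the barrier, counted from the reactant at its lowest located minimum, by 0.2 kcal/mol, which counts as about the same, both in electronic energy in the gas phase. In the same comparison, set against B3LYP-D3(BJ)/def2-SVP, PBE0-D3(BJ)/def2-SVP//B3LYP-D3(BJ)/def2-SVP raises the barrier, counted from the reactant at its lowest located minimum, by 2.9 kcal/mol, both in electronic energy in the gas phase.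

The medium varies last, and going from the gas phase to a conductor-like polarizable continuum model of toluene at B3LYP-D3(BJ)/def2-SVP, in electronic energy, raises the barrier, counted from the reactant at its lowest located minimum, by 1.1 kcal/mol. With a second continuum model, going from the gas phase to a conductor-like polarizable continuum model of acetonitrile at B3LYP-D3(BJ)/def2-SVP, in electronic energy, raises the barrier, counted from the reactant at its lowest located minimum, by 2.1 kcal/mol. With a third, going from the gas phase to the SMD (solvation model based on density) continuum model of acetonitrile at B3LYP-D3(BJ)/def2-SVP, in electronic energy, raises the barrier, counted from the reactant at its lowest located minimum, by 2.2 kcal/mol.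

Where does the step lead? The step ends with a reaction energy in electronic energy between the minima at the two ends of the path at ωB97M-V/def2-TZVP//B3LYP-D3(BJ)/def2-SVP in the gas phase that comes to 5.9 kcal/mol. The opening carries a reaction energy in electronic energy between the minima at the two ends of the path at B3LYP-D3(BJ)/def2-SVP in the gas phase that comes to 3.8 kcal/mol. The two sides show a reaction energy in electronic energy between the separate, relaxed molecules of the two sides at ωB97M-V/def2-TZVP//B3LYP-D3(BJ)/def2-SVP in the gas phase that comes to 3.1 kcal/mol. The blind forecast of 2.0 kcal/mol for the reaction energy in electronic energy between the separate, relaxed molecules of the two sides at ωB97M-V/def2-TZVP//B3LYP-D3(BJ)/def2-SVP in the gas phase lies 1.1 kcal/mol under the calculated value and counts as a hit.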